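`Cl/[CH:6]=[CH:4]/[CH:7]=[CH2:1].C[C:3](C)=[CH:2]C(=O)C(F)(F)F`

Start with the ring of six reacting atoms at the saddle point, C1, C7, C4, C6, C2 and C3, and look at the step that closes it: `Cl/[CH:6]=[CH:4]/[CH:7]=[CH2:1].C[C:3](C)=[CH:2]C(=O)C(F)(F)F>>C[C:3]1(C)[CH2:1][CH:7]=[CH:4][C@H:6](Cl)[C@H:2]1C(=O)C(F)(F)F`. As drawn, from left to right, this step is a Diels-Alder reaction.

Read the drawing with me. What sits where? In the chain C1, C7, C4, C6, the chlorine stands on C6. In the other molecule, C3 holds two methyl groups and C2 holds the trifluoroacetyl group. What must change? C1-C3 forms and C6-C2 forms, and those are the two new bonds. C7-C4 rises to a double bond. C1-C7 drops to a single bond, C4-C6 drops to a single bond and C3-C2 drops to a single bond. The saddle point here is exo, with the trifluoroacetyl carbonyl group s-cis to the C3-C2 double bond.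

Where do the structures come from? The saddle point and the minima on both sides were optimised at B3LYP-D3(BJ)/def2-SVP, and every other level you meet today is a single point on those structures. So here are your open questions. How high is the barrier at each level? How far apart do the levels put it?

The setting, unless another is named: electronic energy, B3LYP-D3(BJ)/def2-SVP, the gas phase, with a barrier measured from the separated molecules. On that footing you have a barrier of 13.1 kcal/mol at B3LYP-D3(BJ)/def2-SVP in the gas phase, in electronic energy, above the separated molecules. Now take one functional in two basis sets. The first gives a barrier of 16.6 kcal/mol at M06-2X/6-31G(d)//B3LYP-D3(BJ)/def2-SVP in the gas phase, in electronic energy, above the separated molecules. The second gives a barrier of 20.3 kcal/mol at M06-2X/def2-TZVP//B3LYP-D3(BJ)/def2-SVP in the gas phase, in electronic energy, above the separated molecules. Next, try another functional, and you read a barrier of 15.6 kcal/mol at PBE0-D3(BJ)/def2-TZVP//B3LYP-D3(BJ)/def2-SVP in the gas phase, in electronic energy, above the separated molecules. The fourth single point brings a barrier of 21.2 kcal/mol at ωB97M-V/def2-TZVP//B3LYP-D3(BJ)/def2-SVP in the gas phase, in electronic energy, above the separated molecules. The last one brings a barrier of 17.8 kcal/mol at ωB97X-D/def2-SVP//B3LYP-D3(BJ)/def2-SVP in the gas phase, in electronic energy, above the separated molecules.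

What about the whole step, from the separate molecules to the ring? The level of the geometry has a -39.3 kcal/mol reaction energy at B3LYP-D3(BJ)/def2-SVP in the gas phase, in electronic energy, between the separate, relaxed molecules of the two sides. The pair with one functional has a -46.2 kcal/mol reaction energy at M06-2X/6-31G(d)//B3LYP-D3(BJ)/def2-SVP in the gas phase, in electronic energy, between the separate, relaxed molecules of the two sides and a -38.7 kcal/mol reaction energy at M06-2X/def2-TZVP//B3LYP-D3(BJ)/def2-SVP in the gas phase, in electronic energy, between the separate, relaxed molecules of the two sides. The remaining three have a -40.7 kcal/mol reaction energy at PBE0-D3(BJ)/def2-TZVP//B3LYP-D3(BJ)/def2-SVP in the gas phase, in electronic energy, between the separate, relaxed molecules of the two sides, a -41.6 kcal/mol reaction energy at ωB97M-V/def2-TZVP//B3LYP-D3(BJ)/def2-SVP in the gas phase, in electronic energy, between the separate, relaxed molecules of the two sides and a -46.8 kcal/mol reaction energy at ωB97X-D/def2-SVP//B3LYP-D3(BJ)/def2-SVP in the gas phase, in electronic energy, between the separate, relaxed molecules of the two sides.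

Now put each barrier against the geometry's own level, in the same order. Begin with the pair: going from B3LYP-D3(BJ)/def2-SVP to M06-2X/6-31G(d)//B3LYP-D3(BJ)/def2-SVP, in electronic energy in the gas phase, raises the barrier, counted from the separated molecules, by 3.5 kcal/mol. For its partner, going from B3LYP-D3(BJ)/def2-SVP to M06-2X/def2-TZVP//B3LYP-D3(BJ)/def2-SVP, in electronic energy in the gas phase, raises the barrier, counted from the separated molecules, by 7.2 kcal/mol. Turn to the next level, and going from B3LYP-D3(BJ)/def2-SVP to PBE0-D3(BJ)/def2-TZVP//B3LYP-D3(BJ)/def2-SVP, in electronic energy in the gas phase, raises the barrier, counted from the separated molecules, by 2.5 kcal/mol. Then, going from B3LYP-D3(BJ)/def2-SVP to ωB97M-V/def2-TZVP//B3LYP-D3(BJ)/def2-SVP, in electronic energy in the gas phase, raises the barrier, counted from the separated molecules, by 8.1 kcal/mol. And for the final entry in your notes, going from B3LYP-D3(BJ)/def2-SVP to ωB97X-D/def2-SVP//B3LYP-D3(BJ)/def2-SVP, in electronic energy in the gas phase, raises the barrier, counted from the separated molecules, by 4.7 kcal/mol.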